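Question: for the step `C(C[NH2+:1][C@]([O-:8])(OC)/C(=C\C(OCC(F)(F)F)=O)[C@H](CC)C)C.c1c[c:3]([nH:9]cc1)=[O:5]>>C(C(F)(F)F)OC(=O)/C=C(\[C@@](OC)([NH:1]CCC)[OH:8])[C@@H](C)CC.c1cc[n:9][c:3](c1)[OH:5]`, what is the barrier, and how long are O8-H9 and N1-H1 in the transition state?

On seeing the structures the forecaster thought that separated charges on atoms bonded to the same carbon should be very costly. The forecaster assumed that the substrate should survive as a zwitterion only through contacts from the pyridone to both charged sites. It reasoned that the alkoxide should be a very strong base and that the pyridone should offer an acidic hydrogen on nitrogen. The forecaster concluded that neutralising the charges should release a great deal of energy. The transition state should then come very early in energy terms. It reasoned that the barrier should pay for little beyond a reorganisation of the ring formed between the two molecules.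

The step is a proton relay through 2-pyridone which converts a zwitterionic tetrahedral adduct into the neutral form. In the substrate N1 carries a positive formal charge and bears H1, while O8 carries a negative formal charge. In the pyridone H9 sits on N9, and O5 is double-bonded to C3. Two bonds form, O8-H9 and H1-O5, and two break, N1-H1 and N9-H9. O5-C3 becomes a single bond.

The forecaster pictured H9 as roughly shared and tilted toward O8 in the transition state. It expected O8-H9 to be stretched beyond a normal hydroxyl bond because the alkoxide pull should be the main driving force. N1-H1 was thought to stay close to its length in the reactant because O5 should become strongly basic only once the pyridone had lost H9.

In what follows, gas-phase electronic energy is meant, counted from the minimum on the reactant side, except where stated; at the reactant end the molecules lie together as one complex. OrbMol v2 (a neural network potential) supplied both energies and geometries.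

The height of the step comes out as a 4.1 kcal/mol barrier. The blind guess of 3.0 kcal/mol for the barrier came out 1.1 kcal/mol too low. The step as a whole has a reaction energy of -3.3 kcal/mol between the two end minima, the products lying together as one complex. The path started from one initial conformer.

The geometry comes next, one proton at a time. Around O8 the calculation sets O8-H9 at 0.99 Å at the path's end beside an O8-H9 separation of 1.15 Å at the saddle. The guess of 1.20 Å for O8-H9 proved 0.05 Å too long. The other bond of the same proton shows N9-H9 at 1.05 Å at the path's start beside an N9-H9 separation of 1.34 Å at the saddle. On the oxygen of the pyridone the computed structures have H1-O5 at 1.00 Å at the product end beside an H1-O5 length of 1.47 Å in the transition state.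

Bond orders give a second view of the same saddle point. Wiberg bond orders stem from GFN2-xTB. Around H9 the saddle point carries an O8-H9 bond order of 0.50 in the transition state and an N9-H9 bond order of 0.36. Around H1 it carries an H1-O5 bond order of 0.20 and an N1-H1 bond order of 0.68. The carbon-oxygen bond of the pyridone shows an O5-C3 bond order of 1.38.

That leaves the bond between the ammonium nitrogen and its proton, with an N1-H1 separation of 1.04 Å at the start of the path beside N1-H1 measuring 1.11 Å at the transition state. The guess of 1.10 Å for N1-H1 proved 0.01 Å too short. The potential approximates ωB97M-V in def2-TZVPD. One shift fitted to DFT on steps of this kind lowered the energy of the saddle point by three tenths of a kcal/mol.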